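`C[C:7](c1cccc(C#N)c1)=[CH2:9].C[C:10](=[O:5])[O:8][OH:3]>>C[C@@:7]1(c2cccc(C#N)c2)[CH2:9][O:3]1.C[C:10]([OH:5])=[O:8]`

`C[C:7](c1c(F)c(F)c(F)c(F)c1F)=[CH2:9].C[C:10](=[O:5])[O:8][OH:3]>>C[C@:7]1(c2c(F)c(F)c(F)c(F)c2F)[CH2:9][O:3]1.C[C:10]([OH:5])=[O:8]`

Read from left to right, both reactions drawn here are of one class: each is an epoxidation of an alkene by a peracid (the Prilezhaev reaction).

The oxidant is the same in the 3-cyanophenyl member and the pentafluorophenyl member: peracetic acid, with C10 as its carbonyl carbon, O5 as the carbonyl oxygen, and a peroxide link from O8 to O3, where O3 carries H3. The alkene frame is the same too: a terminal methylene carbon, C9, is double-bonded to C7, and C7 also carries a methyl group and an aryl ring.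

The bond changes are the same in both members. C9-O3 forms and C7-O3 forms. O3-O8 breaks, O3-H3 breaks, and H3-O5 forms. C9-C7 drops to a single bond. O8-C10 rises to a double bond, and C10-O5 drops to a single bond.

The one group that changes is the aryl ring on C7. That ring stands directly on an atom that gains a bond. In the 3-cyanophenyl member, the ring has a cyano group meta to the bond to C7. In the pentafluorophenyl member, each of the five remaining ring carbons carries a fluorine. The cyano group and the fluorines therefore stand further off, on the ring.

Each reaction gives an epoxide, a three-membered ring of two carbons and one oxygen, with the methyl group and the aryl ring on the same ring carbon. The second product in both is acetic acid.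

Every barrier below is an electronic energy in the gas phase; a barrier means, for both members, the height above the separated molecules; both levels are asked on one set of geometries, optimised at B3LYP-D3(BJ)/def2-SVP; two barriers that lie 1.0 kcal/mol or less apart count as too close to call.

At B3LYP-D3(BJ)/def2-SVP one finds a barrier of 11.7 kcal/mol for the 3-cyanophenyl member and of 12.5 kcal/mol for the pentafluorophenyl member; with 0.8 kcal/mol between the two, the barriers are too close to call.

The 3-cyanophenyl member's barrier stands at 13.2 kcal/mol and the pentafluorophenyl member's at 14.4 kcal/mol at B3LYP-D3(BJ)/def2-TZVP; between the two lies a gap of 1.2 kcal/mol, the 3-cyanophenyl member being the lower.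

The change from B3LYP-D3(BJ)/def2-SVP to B3LYP-D3(BJ)/def2-TZVP moves the 3-cyanophenyl member's barrier by +1.5 kcal/mol and the pentafluorophenyl member's by +1.9 kcal/mol; the gap, the pentafluorophenyl member's barrier less the 3-cyanophenyl member's, goes from +0.8 kcal/mol to +1.2 kcal/mol: a move of 0.4 kcal/mol.

Over 551 counted pairs, made of 404 reactions of this class, a gap moves by 0.5 kcal/mol in the median where a barrier moves by 1.8 kcal/mol (sizes alone), and by 1.0 kcal/mol or less in eight pairs of ten; among the 390 pairs with a called gap at B3LYP-D3(BJ)/def2-SVP the order is the same at B3LYP-D3(BJ)/def2-TZVP for 355, the other way round for none and too close to call for 35; this pair is one of those counted.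

Turning to a further pair of the class, the gap at B3LYP-D3(BJ)/def2-SVP stands for the gap at B3LYP-D3(BJ)/def2-TZVP, give or take 1.0 kcal/mol in eight cases of ten; a barrier by itself moves by 1.8 kcal/mol in the median, at least twice as far as a gap (0.5 kcal/mol); how true either level is lies outside these numbers.

This pair's gap moves by 0.4 kcal/mol, within the 1.0 kcal/mol that eight of ten keep; the order of the two is too close to call at B3LYP-D3(BJ)/def2-SVP and called at B3LYP-D3(BJ)/def2-TZVP, with the 3-cyanophenyl member the lower.

How often such an estimate holds was counted on some computed cases of the class; for further cases it may hold less often.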